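A: Take the two reactants as drawn, `N[N:6]([CH:3]=O)[CH2:9]O` for the hydroxy member and `C[CH2:9][N:6](N)[CH:3]=O` for the methyl member. Each has a formyl carbon, C3, on N6, and N6 also carries an amino group and C9. C9 bears the group that varies, a hydroxy group in one member and a methyl group in the other.

B: What has to happen to those atoms?

A: Written with labels, the hydroxy member runs `N[N:6]([CH:3]=O)[CH2:9]O>>N/[N:6]=[CH:9]\O.O=[CH2:3]`. C3-H9 forms, C9-H9 breaks, N6-C3 breaks, and C9-N6 rises to a double bond. Formaldehyde leaves, and `N/N=C\O` remains in the hydroxy member, `C/C=N\N` in the methyl member. At the transition state the reacting atoms form a ring of four atoms.

B: The varied group stands directly on C9, then, an atom that loses H9 and gains double-bond character to N6. What would one expect from the structures alone?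

A: The forecaster pictured H9 moving to C3 with hydride-like character. It expected C9 to be left electron-poor at the saddle point. The forecaster thought the lone pair on N6 would help C9 only partially. It reasoned that a group on C9 able to donate electron density should lower the energy. An oxygen lone pair would do this very well, while a methyl group would offer a far weaker donation. The forecaster expected the hydroxy member to have the lower barrier. The forecaster reasoned that the four-atom ring would limit how well any donor could align, and that this would cap the gap between the two barriers.

B: Then to the energies.

A: Energies are given in electronic energy at ωB97M-V/def2-TZVP//B3LYP-D3(BJ)/def2-SVP in the gas phase, unless something else is named, and a barrier is counted from the minimum at the reactant end of the path. Between the two members, the blind forecast that the hydroxy member would have the lower barrier holds: the barrier in electronic energy above the minimum at the reactant end of the path at ωB97M-V/def2-TZVP//B3LYP-D3(BJ)/def2-SVP in the gas phase for the methyl member, 82.0 kcal/mol, is higher than that for the hydroxy member, 71.6 kcal/mol. The blind forecast of 5.0 kcal/mol for the gap by which the hydroxy member would lie below the other, both barriers taken in electronic energy above the minimum at the reactant end of the path at ωB97M-V/def2-TZVP//B3LYP-D3(BJ)/def2-SVP in the gas phase, came out 5.4 kcal/mol too small.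

B: Now the separation itself.

A: In the calculation, the barrier in electronic energy above the minimum at the reactant end of the path at ωB97M-V/def2-TZVP//B3LYP-D3(BJ)/def2-SVP in the gas phase of the hydroxy member lies 10.4 kcal/mol below that of the methyl member.

B: The group stands on C9. The next bond to ask about is C9-H9, with C3-H9 beside it. How far has each come at the transition state?

A: The bond orders are of Wiberg's kind, in the IAO basis, at B3LYP-D3(BJ)/def2-SVP. The two members are about the same in the mean share of their change in bond order that the three forming and breaking bonds have made, the share of its change in bond order that C3-H9 has made and the share of its change in bond order that C9-H9 has made, all at the transition state.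

B: That leaves N6-C3.

A: The share of its change in bond order that N6-C3 has made at the transition state of the hydroxy member, 42%, is smaller than that at the transition state of the methyl member, 53%.

B: How do the bonds of the hydroxy member stand against one another?

A: At the transition state of the hydroxy member, N6-C3 is less advanced than C3-H9, and at the transition state of the hydroxy member, C9-H9 is further along than N6-C3.

B: How evenly do the bonds change in each member?

A: The synchronicity at the transition state of the methyl member, 0.93, is larger than that at the transition state of the hydroxy member, 0.87.

B: And where does each reaction end?

A: Across the whole path, the reaction energy in electronic energy between the minima at the two ends of the path at ωB97M-V/def2-TZVP//B3LYP-D3(BJ)/def2-SVP in the gas phase for the methyl member, 32.2 kcal/mol, is higher than that for the hydroxy member, 24.5 kcal/mol.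

B: Does the share of change in N6-C3 go along with the barrier here?

A: In this pair the lower barrier in electronic energy above the minimum at the reactant end of the path at ωB97M-V/def2-TZVP//B3LYP-D3(BJ)/def2-SVP in the gas phase goes with the smaller share of its change in bond order that N6-C3 has made at the transition state.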